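At the reactant end of the path, before any bond has started to change, there is one molecule. With its reacting atoms labelled, the step is drawn as `O=[C:4]1[CH2:6][C@:5](c2ccc(Br)cc2)(C(F)(F)F)[O:8]1>>O=[C:4]=[CH2:6].FC(F)(F)[C:5](c1ccc(Br)cc1)=[O:8]`. The step drawn here, read from left to right, is a [2+2] cycloreversion of a beta-lactone to a ketene and a carbonyl compound.

What is the reactant made of? C4, C6, C5 and O8 make a four-membered ring, and all four bonds of that ring are drawn as single bonds. C4 is the carbonyl carbon of the lactone: it carries a double-bonded oxygen outside the ring, and it is joined to C6 and to the ring oxygen O8. C6 is a methylene carbon with two hydrogens, and it links C4 to C5. C5 is joined to C6 and O8 and bears two groups outside the ring: a trifluoromethyl group and a phenyl ring with bromine para to its link to C5. With four different groups on it, C5 is a stereocentre.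

Which bonds change? Two bonds break, and they lie opposite each other in the ring: C6-C5 breaks and O8-C4 breaks. The other two ring bonds stay in place and change their order: C6-C4 rises to a double bond, and C5-O8 rises to a double bond. No bond forms between atoms that were apart in the reactant.

What comes out at the product end? There are two molecules. The first is the ketene `[CH2:6]=[C:4]=O`, in which C4 stands between its carbonyl oxygen and C6, and C6 still holds its two hydrogens. The second is the ketone `[O:8]=[C:5](c1ccc(Br)cc1)C(F)(F)F`, in which O8 has become the carbonyl oxygen on C5. C5 now has three neighbours and is no longer a stereocentre.

What does each reacting atom bear? C4 bears its carbonyl oxygen, and C6 bears hydrogens alone. O8 bears nothing beyond the two ring bonds. Both of the large substituents sit on one atom, C5, where the trifluoromethyl carbon and the bromophenyl ring are attached directly. The three fluorines and the bromine therefore stand on those groups, next to the reacting atoms and outside the ring.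

A bond's progress is the share made of its change in Wiberg bond order from end to end of the path; the energies, electronic, in the gas phase, at B3LYP-D3(BJ)/def2-SVP, count from the minimum at the reactant end of the path. 52.6 kcal/mol is the barrier, +24.6 kcal/mol the reaction energy. The saddle point has C6-C5 at 2.25 Å (bond order 0.34) and O8-C4 at 1.79 Å (bond order 0.43).

There the two breaking bonds have come 62% of their way on the mean; in its class, 143 steps computed alike, the median is 62% and eight of ten lie between 55% and 68%: this step lies inside that span. These steps split at their median reaction energy, +25.4 kcal/mol: the less uphill half has its saddle points at a median of 57%, the other half at 65%: in this class the bonds have come less far at the saddle points of the less uphill steps; this step is of the less uphill half. Three classes computed alike, in the order of their median reaction energies, each with that median and with the median of how far the bonds have come at its saddle points: 166 steps of the kind a 1,3-dipolar cycloaddition of a nitrile ylide to an alkene: -61.9 kcal/mol, 23%; 415 steps of the kind a 1,3-dipolar cycloaddition of a nitrone to an alkene: -20.9 kcal/mol, 39%; this step's own class, 143 steps: +25.4 kcal/mol, 62%. Within 7 points of the median of this step's class: there lie eight of ten or more of its steps, and so much a next step of the class has to allow for; less far the less uphill that next step is. At the more reliable ωB97M-V/def2-TZVP the median reaction energy for the 1,3-dipolar cycloaddition of a nitrile ylide to an alkene would be about -70 kcal/mol in place of -61.9 kcal/mol.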